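`FC(F)(F)O[c:1]1nc[cH:3][n:2][n:6]1.CC(C)[C:9]#[CH:5]`

C1-C5 and C3-C9 to make, C1-N6 and N2-C3 to break: that's the list for `FC(F)(F)O[c:1]1nc[cH:3][n:2][n:6]1.CC(C)[C:9]#[CH:5]>>CC(C)[c:9]1[cH:3]cn[c:1](OC(F)(F)F)[cH:5]1.[N:2]#[N:6]`. As drawn, from left to right, this step is a Diels-Alder reaction of a triazine or pyridazine with an alkyne in which dinitrogen leaves in the same kinetic step. From the saddle point the path followed at this level leads down to the aromatic ring and dinitrogen and passes the bicyclic adduct's geometry without stopping at a minimum.

Now the molecules. The triazine `FC(F)(F)O[c:1]1nc[cH:3][n:2][n:6]1` is a six-membered ring of three nitrogens and three carbons. Going round it: C1, N6, N2, C3, then an unlabelled carbon bearing hydrogen, then an unlabelled nitrogen that links back to C1. C1 and C3 stand opposite each other, with the nitrogen pair N6 and N2 between them on one side. C1 bears the trifluoromethoxy group through its oxygen, and C3 bears a hydrogen. The alkyne `[CH:5]#[C:9]C(C)C` is terminal: C5 bears a hydrogen, C9 bears an isopropyl group, and C5-C9 is the triple bond. The hydrogen-bearing C5 goes to C1, the carbon with the trifluoromethoxy group, and the isopropyl-bearing C9 goes to C3. With C1-N6 and N2-C3 broken, N6 and N2 are attached to nothing but each other, and they make `[N:2]#[N:6]`, with N6-N2 as its triple bond. New in `CC(C)[c:9]1[cH:3]cn[c:1](OC(F)(F)F)[cH:5]1` is a six-membered pyridine ring whose one nitrogen is the unlabelled one: C1 stands between that nitrogen and C5 and bears the trifluoromethoxy group, C5 and C3 each bear a hydrogen, and C9, between them, bears the isopropyl group. C5-C9, the triple bond of the alkyne, is now a bond of that ring.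

Both barriers are electronic energies in the gas phase, counted from the separated molecules, on geometries from B3LYP-D3(BJ)/def2-SVP. This step's barrier is 19.4 kcal/mol at B3LYP-D3(BJ)/def2-SVP and 23.0 kcal/mol at B3LYP-D3(BJ)/def2-TZVP: it moves by +3.6 kcal/mol. Computed alike, 296 steps of its class show a median move of +3.5 kcal/mol; eight of ten are found in the span from +2.7 kcal/mol to +5.0 kcal/mol: this step lies inside that span. The class's median added to the barrier at B3LYP-D3(BJ)/def2-SVP estimates the barrier at B3LYP-D3(BJ)/def2-TZVP for a next step computed alike, 1.5 kcal/mol being the allowance: of the steps counted, eight of ten or more bear that out. Left as they are, this step's two barriers are 3.6 kcal/mol apart; once the median is added the distance is 0.1 kcal/mol (the sum: 22.9 kcal/mol): within the allowance. This step is itself among the 296 steps counted.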